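`C[Si](C)(C)C[CH2:3][CH2:9][O:6][C:8](C)=[O:2]>>C[C:8]([OH:2])=[O:6].C[Si](C)(C)C[CH:3]=[CH2:9]`

`C[C:8](=[O:2])[O:6][CH2:9][CH2:3]c1ncco1>>C[C:8]([OH:2])=[O:6].c1coc([CH:3]=[CH2:9])n1`

The two reactions shown share their class: either one, taken from left to right as drawn, is an ester pyrolysis (syn elimination of an acid from a carboxylic or carbonic ester).

Same in both members: the left-hand side is one molecule, an acetate ester. C9 is a methylene carbon bonded to C3 and to the ester oxygen O6, and O6 is bonded to the carbonyl carbon C8, which carries O2 as its double-bonded oxygen. The right-hand side is two molecules, acetic acid and a terminal alkene. The bond changes are the same for the (trimethylsilyl)methyl member and the oxazol-2-yl member. H3-C3 and C9-O6 are gone, and H3-O2 is a new bond. C3-C9 rises to a double bond, O6-C8 rises to a double bond, and C8-O2 drops to a single bond.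

The one changed group sits on C3, an atom whose bonds change, on both sides: on the ester's saturated carbon at left, on an alkene carbon at right. In the (trimethylsilyl)methyl member, the atom on C3 is a methylene carbon, and silicon with its three methyl groups stands on that carbon, one atom off C3. In the oxazol-2-yl member, the atom on C3 is the carbon between nitrogen and oxygen in a five-membered ring.

For both members the reaction energy is taken between the separate, relaxed molecules of the two sides, right-hand side less left-hand side; the four numbers rest on the structures optimised at B3LYP-D3(BJ)/def2-SVP; the reaction energies compared are electronic ones, for the gas phase; reaction energies are ranked with their signs, the more negative being the lower, and not ranked at 1.0 kcal/mol or less apart. The reaction energies at B3LYP-D3(BJ)/def2-SVP are 18.9 kcal/mol (the (trimethylsilyl)methyl member) and 17.4 kcal/mol (the oxazol-2-yl member): a difference of 1.5 kcal/mol, and the oxazol-2-yl member lies lower. The (trimethylsilyl)methyl member's reaction energy at ωB97M-V/def2-TZVP amounts to 15.5 kcal/mol, the oxazol-2-yl member's to 16.1 kcal/mol; neither is named as the lower, since 0.6 kcal/mol is too close to call. On paper, the oxazol-2-yl member's reaction forwards and the (trimethylsilyl)methyl member's backwards add up to an exchange, whose energy is the oxazol-2-yl member's reaction energy less the (trimethylsilyl)methyl member's. The step from B3LYP-D3(BJ)/def2-SVP to ωB97M-V/def2-TZVP changes the reaction energy of the (trimethylsilyl)methyl member by -3.4 kcal/mol and that of the oxazol-2-yl member by -1.3 kcal/mol: the difference goes from -1.5 kcal/mol to +0.6 kcal/mol, a change of 2.1 kcal/mol. For 153 pairs from 163 reactions of the class, a reaction energy shifts by 1.4 kcal/mol in the median, a difference by 0.6 kcal/mol (sizes only); eight in ten differences change by 1.7 kcal/mol at most; for the 86 pairs that can be ranked at B3LYP-D3(BJ)/def2-SVP, the ranking at ωB97M-V/def2-TZVP is the same in 67, reversed in none and too close to call in 19; this pair is part of that count. On a further pair from this class, carry the difference at B3LYP-D3(BJ)/def2-SVP over unchanged; eight times out of ten the difference at ωB97M-V/def2-TZVP lies within 1.7 kcal/mol of that; the lower member stays the lower in 67 of 86 pairs that can be ranked; one reaction energy alone shifts by 1.4 kcal/mol in the median, at least double the 0.6 kcal/mol of a difference; agreement between the two settings is counted; the accuracy of either level is a separate matter. Carried over unchanged, this pair's difference would be off by 2.1 kcal/mol, outside the 1.7 kcal/mol allowed; the ranking that can be given at B3LYP-D3(BJ)/def2-SVP, with the oxazol-2-yl member lower, is too close to call at ωB97M-V/def2-TZVP.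

How often such an estimate holds was counted on some computed cases of the class; for further cases it may hold less often.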